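Bonds to make, read off `CC(C)/[CH:4]=[N+:7]1/CCC(=O)[N-:1]1.C[N:3]=[CH2:8]>>CC(C)[C@H:4]1[N:7]2CCC(=O)[N:1]2[N:3](C)[CH2:8]1`: C4-C8 and N1-N3. C4-N7 drops to a single bond, and C8-N3 drops to a single bond. On the left, C4 carries the isopropyl group and a double bond to N7, which bears the formal positive charge. N7 is bonded directly to N1, which bears the formal negative charge and sits next to the carbonyl carbon, and both nitrogens belong to one five-membered ring. The partner is small: N3 carries the methyl group and a double bond to the methylene carbon C8. On the right, C4, N7, N1, N3 and C8 make a new five-membered ring, which shares N1 and N7 with the old one.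

The step drawn here, read from left to right, is a 1,3-dipolar cycloaddition of an azomethine imine to an imine. This way round is one of two ways in which these two partners could add; calculation alone does not settle which way such partners take in an experiment.

The saddle point has exo shape. It and the minima on both sides were optimised at B3LYP-D3(BJ)/def2-SVP in gas phase, and every other level here is a single point on those geometries. What does going to each other level do to the barrier? How high is the barrier at each level? And what does the reaction energy come to at each?

Before the numbers, one convention: unless the sentence names something else, read every energy as electronic energy at B3LYP-D3(BJ)/def2-SVP in the gas phase and every barrier as measured from the separated molecules.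

Shifts go down in my notes ahead of barriers. Computed single points on the geometry's own basis set come first. From B3LYP-D3(BJ)/def2-SVP to B3LYP/def2-SVP//B3LYP-D3(BJ)/def2-SVP the barrier, counted from the separated molecules, rises by 9.2 kcal/mol; both barriers are in electronic energy in the gas phase. From B3LYP-D3(BJ)/def2-SVP to PBE0-D3(BJ)/def2-SVP//B3LYP-D3(BJ)/def2-SVP the barrier, counted from the separated molecules, falls by 2.0 kcal/mol; both barriers are in electronic energy in the gas phase. Now the two levels on the other basis set. From B3LYP-D3(BJ)/def2-SVP to M06-2X/6-311+G(d,p)//B3LYP-D3(BJ)/def2-SVP the barrier, counted from the separated molecules, rises by 4.1 kcal/mol; both barriers are in electronic energy in the gas phase. From B3LYP-D3(BJ)/def2-SVP to ωB97X-D/6-311+G(d,p)//B3LYP-D3(BJ)/def2-SVP the barrier, counted from the separated molecules, rises by 4.1 kcal/mol; both barriers are in electronic energy in the gas phase.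

Now the heights themselves, in the same order of levels. The calculation starts from a barrier of 12.8 kcal/mol in electronic energy above the separated molecules at B3LYP-D3(BJ)/def2-SVP in the gas phase. Next comes a barrier of 22.0 kcal/mol in electronic energy above the separated molecules at B3LYP/def2-SVP//B3LYP-D3(BJ)/def2-SVP in the gas phase. Then comes a barrier of 10.8 kcal/mol in electronic energy above the separated molecules at PBE0-D3(BJ)/def2-SVP//B3LYP-D3(BJ)/def2-SVP in the gas phase. The third entry is a barrier of 16.9 kcal/mol in electronic energy above the separated molecules at M06-2X/6-311+G(d,p)//B3LYP-D3(BJ)/def2-SVP in the gas phase. The list closes with a barrier of 16.9 kcal/mol in electronic energy above the separated molecules at ωB97X-D/6-311+G(d,p)//B3LYP-D3(BJ)/def2-SVP in the gas phase.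

Now the two ends of the step, the bicyclic product against the two starting molecules. The calculation starts from a reaction energy that comes to -13.9 kcal/mol in electronic energy between the separate, relaxed molecules of the two sides at B3LYP-D3(BJ)/def2-SVP in the gas phase. Next comes a reaction energy that comes to -5.4 kcal/mol in electronic energy between the separate, relaxed molecules of the two sides at B3LYP/def2-SVP//B3LYP-D3(BJ)/def2-SVP in the gas phase. Then comes a reaction energy that comes to -22.6 kcal/mol in electronic energy between the separate, relaxed molecules of the two sides at PBE0-D3(BJ)/def2-SVP//B3LYP-D3(BJ)/def2-SVP in the gas phase. The third entry is a reaction energy that comes to -14.3 kcal/mol in electronic energy between the separate, relaxed molecules of the two sides at M06-2X/6-311+G(d,p)//B3LYP-D3(BJ)/def2-SVP in the gas phase. The list closes with a reaction energy that comes to -15.9 kcal/mol in electronic energy between the separate, relaxed molecules of the two sides at ωB97X-D/6-311+G(d,p)//B3LYP-D3(BJ)/def2-SVP in the gas phase.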